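The groups on the reacting atoms can be read straight off the drawing: `CCC[C@@H:5]([CH3:4])[Se@@:6](C)=[O:2]>>CCC[CH:5]=[CH2:4].C[Se:6][OH:2]`. The step drawn here, read from left to right, is a selenoxide syn elimination.

The reactant, `CCC[C@@H:5]([CH3:4])[Se@@:6](C)=[O:2]`, has selenium at its centre. Se6 carries three groups: a methyl group, the oxygen O2, drawn with a double bond, and the secondary carbon C5. Besides Se6, C5 bears one hydrogen, an unbranched propyl chain and the carbon C4. Both C5 and Se6 are drawn as stereocentres. C4 is a plain methyl group with three hydrogens, and one of them is named H4. That hydrogen is the one that changes partners. Neither the propyl chain nor the methyl group on Se6 has a bond that changes; both come through the step as drawn.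

Five bonds change. H4 leaves C4, so the H4-C4 bond breaks, and it lands on O2, where the H4-O2 bond forms. The C5-Se6 bond breaks as well, which detaches selenium from the carbon chain. C4-C5, a single bond in the reactant, rises to a double bond. O2 stays attached to Se6, but their double bond drops to a single bond. One molecule goes in and two come out, all drawn neutral.

The hydrocarbon product, `[CH2:4]=[CH:5]CCC`, has its new double bond between C4, now a methylene end with two hydrogens, and C5, now bearing one hydrogen and the propyl chain. The selenium product, `C[Se:6][OH:2]`, has a new hydroxyl group made of O2 and H4 on Se6, which keeps its methyl group.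

Electronic energies in the gas phase, barriers from the reactant at its lowest located minimum; both levels on geometries from B3LYP-D3(BJ)/def2-SVP. The barrier of this step: 18.1 kcal/mol at B3LYP-D3(BJ)/def2-SVP; 20.3 kcal/mol at B3LYP-D3(BJ)/def2-TZVP; the move, +2.2 kcal/mol. For that change the class's median is +2.6 kcal/mol over 57 steps computed alike; eight of ten lie between +1.7 kcal/mol and +3.2 kcal/mol; this step lies inside that span. Add the class's median to a barrier at B3LYP-D3(BJ)/def2-SVP: in eight of ten or more of these steps the sum lay within 0.9 kcal/mol of the barrier at B3LYP-D3(BJ)/def2-TZVP; on a next step of the class allow for as much. For this step the sum is 20.7 kcal/mol and the barrier at B3LYP-D3(BJ)/def2-TZVP 20.3 kcal/mol: 0.4 kcal/mol apart, within the allowance; with nothing added the two barriers lie 2.2 kcal/mol apart; this step is one of the 57 steps counted.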